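`COC(=O)C[C@:5]1(C)[CH2:8][O:1][C:7]1=O>>COC(=O)C[C:5](C)=[C:7]=O.[CH2:8]=[O:1]` and `C[C@:5]1(c2ccncc2)[CH2:8][O:1][C:7]1=O>>C[C:5](c1ccncc1)=[C:7]=O.[CH2:8]=[O:1]`.

One class holds both reactions shown: taken from left to right as drawn, either one is a [2+2] cycloreversion of a beta-lactone to a ketene and a carbonyl compound.

The single change between the two reactions is the group on C5: the (methoxycarbonyl)methyl member carries there a methylene unit bearing a methyl ester, and the 4-pyridyl member carries a pyridine ring attached through the ring carbon opposite its nitrogen. On the left-hand side of each reaction stands one molecule, a beta-lactone whose four-membered ring runs through C5, C8, O1 and C7, with C7 as its carbonyl carbon. On the right-hand side stand two molecules: a ketene built on C5 and C7, and formaldehyde, built on C8 and O1. In both members, the bonds C5-C8 and O1-C7 are gone from the right-hand side. C5-C7 rises to a double bond, and C8-O1 rises to a double bond. On the left-hand side the changed group sits on the ring atom C5, and on the right-hand side on the ketene carbon C5, so on each side it is bound directly to an atom whose bonds change.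

The structures of reactants and products were optimised once, at B3LYP-D3(BJ)/def2-SVP, and both levels use them; neither the kind of energy nor the medium changes: each number is an electronic reaction energy in the gas phase; both reaction energies are defined alike: the difference between the separate, relaxed molecules of the two sides, with the left-hand side subtracted; two reaction energies within 1.0 kcal/mol of each other are too close to call; otherwise the more negative one is named as the lower.

The (methoxycarbonyl)methyl member has a reaction energy of 40.6 kcal/mol at B3LYP-D3(BJ)/def2-SVP, the 4-pyridyl member one of 33.9 kcal/mol: the 4-pyridyl member is lower in reaction energy by 6.7 kcal/mol.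

For the reaction energy at ωB97M-V/def2-TZVP the calculation returns 42.1 kcal/mol for the (methoxycarbonyl)methyl member and 36.0 kcal/mol for the 4-pyridyl member; the two differ by 6.1 kcal/mol, with the 4-pyridyl member the lower.

The difference, the 4-pyridyl member's reaction energy less the (methoxycarbonyl)methyl member's, is what a formal exchange would cost or give: the 4-pyridyl member's reaction forwards together with the (methoxycarbonyl)methyl member's backwards.

The shifts from B3LYP-D3(BJ)/def2-SVP to ωB97M-V/def2-TZVP are +1.5 kcal/mol (the (methoxycarbonyl)methyl member) and +2.1 kcal/mol (the 4-pyridyl member); the difference was -6.7 kcal/mol and becomes -6.1 kcal/mol: a change of 0.6 kcal/mol.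

For 170 pairs from 138 reactions of the class, a pair's difference changes by a median of 0.8 kcal/mol, against 1.0 kcal/mol for a reaction energy alone, both as sizes; in eight pairs out of ten the change is 1.4 kcal/mol or less; of 136 pairs with a lower member at B3LYP-D3(BJ)/def2-SVP, that member is still the lower at ωB97M-V/def2-TZVP in 126, the other one in none, and the call is too close in 10; that count includes this pair.

For one more pair from the class, carry the difference at B3LYP-D3(BJ)/def2-SVP over unchanged; eight times out of ten the difference at ωB97M-V/def2-TZVP lies within 1.4 kcal/mol of that; the lower member stays the lower in 126 of 136 pairs that can be ranked; for a single reaction energy the median shift is 1.0 kcal/mol, above the difference's 0.8 kcal/mol yet under two times that; the 1.4 kcal/mol reflects how the differences scatter, not how accurate either level is.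

For this pair the rule is off by 0.6 kcal/mol, a miss within the 1.4 kcal/mol that covers eight pairs in ten; the ranking is the same both times: the 4-pyridyl member lies lower at B3LYP-D3(BJ)/def2-SVP and at ωB97M-V/def2-TZVP.

How often such an estimate holds was counted on some computed cases of the class; for further cases it may hold less often.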